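The forecaster had the structures and the bonds that change. It had the level and the medium too. It had no number from the calculation, neither an energy nor a length. I stand where it stood and read the drawing.

Here is the step: `[CH2:1]=[O+:9][O-:7].CC(C)[OH:4]>>CC(C)[O:4][CH2:1][O:9][OH:7]`.

As drawn, from left to right, this step is a gas-phase addition of the O-H bond of a single water or alcohol molecule across a carbonyl oxide.

Partner A is `[CH2:1]=[O+:9][O-:7]`, which bears C1, O7 and O9, and partner B is `CC(C)[OH:4]`, which bears H4 and O4.

I go through the labels one at a time. C1 is the methylene carbon, and it is double-bonded to O9. O9 carries the formal plus charge. O7 is bonded to O9 and carries the formal minus charge. O4 carries the isopropyl group and H4. Now the drawn changes. C1-O4 forms. O7-H4 forms. O4-H4 breaks. C1-O9 drops to a single bond. The product has no formal charges. It is an open chain: the isopropyl group, O4, C1, O9, O7 and H4 in a row. So H4 moves from O4 to O7, and O4 stays on as the new link to C1. That much is on the page for anyone.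

Now the forecaster's reasoning. The forecaster reasoned that C1 would be strongly electrophilic. It reasoned that O7 would be a good proton acceptor inside the same molecule. The forecaster concluded that the climb from the complex would need little activation. The forecaster pictured an early saddle point, closer to the complex than to the product. C1-O4 should still be long there. O4-H4 should be stretched there, with H4 not yet midway to O7.

I leave that reasoning and turn to the calculation. It locates a saddle point with a single imaginary frequency of 266i cm-1. The path has a single stage.

Next I want the height of the climb. What follows is free energy (low modes after Grimme, 1 M) at PBE0-D3(BJ)/def2-TZVP on geometries from B3LYP-D3(BJ)/def2-SVP in the gas phase wherever nothing else is named, with each barrier counted from the complex of the two partners. With the saddle point and the minima on both sides kept as optimised at B3LYP-D3(BJ)/def2-SVP, the barrier in free energy (low modes after Grimme, 1 M) above the complex of the two partners in the gas phase comes to 4.1 kcal/mol at B3LYP-D3(BJ)/def2-SVP, 4.8 kcal/mol at M06-2X/6-311+G(d,p), 5.6 kcal/mol at ωB97X-D/6-311+G(d,p), 5.1 kcal/mol at ωB97X-D/def2-SVP and 3.8 kcal/mol at PBE0-D3(BJ)/def2-TZVP. The blind forecast of 6.0 kcal/mol for the barrier in free energy (low modes after Grimme, 1 M) above the complex of the two partners at PBE0-D3(BJ)/def2-TZVP//B3LYP-D3(BJ)/def2-SVP in the gas phase lies 2.2 kcal/mol over the calculated value.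

Past the saddle point comes a reaction energy in free energy (low modes after Grimme, 1 M) between the minima at the two ends of the path at PBE0-D3(BJ)/def2-TZVP//B3LYP-D3(BJ)/def2-SVP in the gas phase that comes to -40.1 kcal/mol.

Now the geometry, one distance at a time. I begin with the carbon-oxygen bond that is forming. The optimised saddle point has C1-O4 measuring 2.06 Å at the transition state. The forecast of 1.95 Å for C1-O4 is 0.11 Å shorter than the calculated value and counts as a hit. For scale, the path has C1-O4 measuring 1.39 Å at the product end of the path.

The hydroxyl bond is my next stop. I start from O4-H4 measuring 0.98 Å at the reactant end of the path and arrive at O4-H4 measuring 1.03 Å at the transition state. The forecast of 1.18 Å for O4-H4 is 0.15 Å longer than the calculated value.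

H4 has one more distance to check. I find O7-H4 measuring 1.59 Å and then O7-H4 measuring 0.97 Å at the product end of the path.

Distances are settled, so I turn to the electrons. By bond order is meant the Wiberg bond order in the IAO basis, by charge the IAO charge, at B3LYP-D3(BJ)/def2-SVP. The saddle point carries C1-O4 with a bond order of 0.31 at the transition state, O7-H4 with a bond order of 0.20 and O4-H4 with a bond order of 0.67. The carbon-oxygen double bond of the drawing stands at C1-O9 with a bond order of 1.47.

Charge is the next thing I check. Between the partners, partner B has given up 0.09 e of charge at the transition state, and partner A has taken up 0.09 e of charge at the transition state. For the attacking oxygen I set a charge of -0.57 e on O4 at the reactant end of the path beside a charge of -0.47 e on O4 at the transition state. For the receiving oxygen I set a charge of -0.42 e on O7 at the reactant end of the path beside a charge of -0.48 e on O7 at the transition state. The hydrogen in transit has a charge of 0.33 e on H4 at the reactant end of the path and a charge of 0.33 e on H4 at the transition state.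

What does the motion over the saddle point look like? In the imaginary mode, C1-O4 makes up 56% of the stretching of the three forming and breaking bonds in the imaginary mode. Of the remainder, O7-H4 makes up 40% of the stretching of the three forming and breaking bonds in the imaginary mode, and O4-H4 makes up 4% of the stretching of the three forming and breaking bonds in the imaginary mode.

The two bonds to H4 deserve a look as a pair. Along the path O7-H4 and O4-H4 change together. At the transition state, O7-H4 and O4-H4 are about equally far along.

Last comes the question of position along the path. C1-O4 has covered 28% of the way to its product bond order at the transition state. O7-H4 has covered 14% of the way to its product bond order, and O4-H4 has covered 13% of the way to its product bond order. The three forming and breaking bonds have made 18% of their change in bond order on average. The saddle point also has a synchronicity of 0.73 at the transition state. The blind forecast that the transition state would be early holds: this is an early transition state.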